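Start with what the drawing shows: `C[N:6]=[N+:3]=[N-:5].Fc1c(F)c(F)c([C:8]#[CH:7])c(F)c1F>>C[n:6]1[n:3][n:5][c:8](-c2c(F)c(F)c(F)c(F)c2F)[cH:7]1`. On the azide side, N6 bears the methyl group, N3 stands in the middle of the chain and N5 stands at its end. On the alkyne side, C8 bears the pentafluorophenyl ring and C7 bears a hydrogen. Two bonds form, N6-C7 and N5-C8, and the product `C[n:6]1[cH:7][c:8](-c2c(F)c(F)c(F)c(F)c2F)[n:5][n:3]1` holds both of them in its ring. The second reaction keeps `C#Cc1c(F)c(F)c(F)c(F)c1F` and replaces the azide by `C=C[N:6]=[N+:3]=[N-:5]`, giving `C=C[n:6]1[cH:7][c:8](-c2c(F)c(F)c(F)c(F)c2F)[n:5][n:3]1`. The one change is the group on N6: vinyl in place of methyl. It stands directly on an atom that gains a bond.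

What would that swap be expected to do to the barrier? The forecaster reasoned that the pentafluorophenyl ring would pull electron density out of the triple bond. It reasoned that the filled orbital of the azide meeting the empty orbital of the alkyne would control the barrier. A vinyl group should conjugate with the azide and raise that filled orbital past what a methyl group could do. The forecaster expected a cost as well, since conjugation would make the azide harder to bend. It judged that the electronic gain would outweigh that cost. The forecaster concluded that the vinyl member would have the lower barrier, and it guessed a size for the gap.

Energies are given in electronic energy at ωB97M-V/def2-TZVP//B3LYP-D3(BJ)/def2-SVP in the gas phase and a barrier is counted from the separated molecules, unless something else is named. The blind forecast that the vinyl member would have the lower barrier does not hold: the barrier in electronic energy above the separated molecules at ωB97M-V/def2-TZVP//B3LYP-D3(BJ)/def2-SVP in the gas phase for the vinyl member, 20.3 kcal/mol, is higher than that for the methyl member, 18.7 kcal/mol. As for the size of the gap, the blind forecast of 1.2 kcal/mol for the gap by which the vinyl member would lie below the other, both barriers taken in electronic energy above the separated molecules at ωB97M-V/def2-TZVP//B3LYP-D3(BJ)/def2-SVP in the gas phase, came out 2.8 kcal/mol too large. Set side by side, the barrier in electronic energy above the separated molecules at ωB97M-V/def2-TZVP//B3LYP-D3(BJ)/def2-SVP in the gas phase of the vinyl member lies 1.6 kcal/mol above that of the methyl member.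

A barrier alone says nothing about the bonds, so the transition states have to be opened up. By bond order is meant the Wiberg bond order in the IAO basis, at B3LYP-D3(BJ)/def2-SVP. The changed group sits on N6. The bond to ask about is N6-C7, and then its partner N5-C8. How far has each of them come in the two members? The two members are about the same in the mean share of their change in bond order that the two forming bonds have made, the share of its change in bond order that N6-C7 has made and the share of its change in bond order that N5-C8 has made, all at the transition state. Within the vinyl member, at the transition state of the vinyl member, N6-C7 and N5-C8 are about equally far along.

How evenly do the two forming bonds change in each member? The calculation has a synchronicity of 0.85 at the transition state of the methyl member beside a synchronicity of 0.90 at the transition state of the vinyl member. And where does the saddle point stand on the path? The transition state is early in both members.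

Where does each step end? The reaction energy in electronic energy between the separate, relaxed molecules of the two sides at ωB97M-V/def2-TZVP//B3LYP-D3(BJ)/def2-SVP in the gas phase for the vinyl member, -72.3 kcal/mol, is higher than that for the methyl member, -75.7 kcal/mol.

One check remains for a sceptic: how far does the gap between the members hang on the method? The barrier in electronic energy above the separated molecules at B3LYP-D3(BJ)/def2-SVP in the gas phase for the methyl member, 13.5 kcal/mol, is lower than that for the vinyl member, 14.6 kcal/mol.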